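The first partner, `CC(=O)[C:3]#[N+:1][O-:7]`, is a linear unit of three atoms: C3 is triply bonded to N1, N1 carries a formal positive charge, and O7 at the end carries the formal negative charge. An acetyl group sits on C3. The second partner, `CN(C)/[CH:6]=[CH:2]/C#N`, is an alkene whose two carbons bear different groups. C6 carries a dimethylamino group, C2 carries a cyano group, and the two groups stand on opposite sides of the double bond as drawn.

The product `CC(=O)[C:3]1=[N:1][O:7][C@@H:6](N(C)C)[C@@H:2]1C#N` holds a ring of five atoms made up of C3, N1, O7, C6 and C2. To reach it, C3-C2 forms and O7-C6 forms. As drawn, C3-N1 drops to a double bond and C2-C6 drops to a single bond. The acetyl group stays on C3, the cyano group on C2 and the dimethylamino group on C6, next to the ring oxygen.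

Three things are open. How high is the climb? Where on the path does the top lie? Do the two new bonds close as a pair, or one after the other?

A common footing comes before any number. For the energies, barriers are counted from the complex of the two partners; unless something else is named they are given in electronic energy, in the gas phase, at B3LYP-D3(BJ)/def2-SVP. For the bonds, the bond orders are of Wiberg's kind, in the IAO basis.

The height comes next. The saddle point stands for a 13.4 kcal/mol barrier in electronic energy above the complex of the two partners at B3LYP-D3(BJ)/def2-SVP in the gas phase. A single-point energy on the same geometry yields a 15.3 kcal/mol barrier in electronic energy above the complex of the two partners at ωB97M-V/def2-TZVP//B3LYP-D3(BJ)/def2-SVP in the gas phase.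

Where is that top? According to the calculation, the transition state lies at 20% of the stretch of the path in which the bonds change.

How do the two forming contacts stand a few steps beyond the top? The thing to look at is the carbon-carbon distance on the cyano side against the oxygen-carbon distance on the amino side. There, 24% into the stretch of the path in which the bonds change, the electronic energy at B3LYP-D3(BJ)/def2-SVP in the gas phase stands at 13.0 kcal/mol above the complex of the two partners; C3-C2 is 2.10 Å long (bond order 0.36), O7-C6 is 2.73 Å long (0.11).

What does the oxygen end look like further on, once the energy has passed the level of the complex? The same two contacts are the ones to watch, together with the energy. In the computed path, 74% into that stretch the energy stands at -10.4 kcal/mol; C3-C2 is 1.55 Å long (bond order 0.90), O7-C6 is 2.08 Å long (0.40).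

That leaves the question of sequence for the two ring-closing bonds. Here the computed bond orders decide: along the path C3-C2 changes before O7-C6.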